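In `C[C:9]#[N+:7][CH2-:3].C[C@H](Cl)[CH:6]=[O:4]>>C[C@H](Cl)[C@@H:6]1[C:9](C)=[N:7][CH2:3][O:4]1`, C9-C6 and C3-O4 are the bonds that have to be made, but which bonds are broken, and what are the molecules on each side?

As drawn, from left to right, this step is a 1,3-dipolar cycloaddition of a nitrile ylide to a carbonyl group.

On the left, `[CH2-:3][N+:7]#[C:9]C` carries a formal plus charge on N7 and a formal minus charge on the methylene carbon C3, and N7 stands in a triple bond to C9, which bears a methyl group. Its partner `C[C@H](Cl)[CH:6]=[O:4]` is an aldehyde: C6 holds one hydrogen and a double bond to O4, and its remaining neighbour is a stereocentre with chlorine, methyl and hydrogen. On the right, `C[C:9]1=[N:7][CH2:3][O:4][C@@H:6]1[C@H](C)Cl` is an uncharged five-membered ring with one oxygen and one nitrogen. No bond breaks outright: C6-O4 drops to a single bond, and the triple bond at N7 becomes a double bond. C3 is now a ring methylene between N7 and O4, and C6 is a new stereocentre.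

The energies are electronic, in the gas phase; one set of geometries, optimised at B3LYP-D3(BJ)/def2-SVP, serves both levels; reaction energies are differences between the separate, relaxed molecules of the two sides. For this step the calculation gives a reaction energy of -60.2 kcal/mol at B3LYP-D3(BJ)/def2-SVP and of -55.3 kcal/mol at B3LYP-D3(BJ)/def2-TZVP: a shift of +4.9 kcal/mol. Among the 51 steps counted for this class, the same change of level shifts the reaction energy by +4.8 kcal/mol in the median, by +3.8 kcal/mol to +7.0 kcal/mol in eight of ten; among those counted, this step lies inside that span. For a further step of this class, its reaction energy at B3LYP-D3(BJ)/def2-SVP plus 4.8 kcal/mol stands for the one at B3LYP-D3(BJ)/def2-TZVP, give or take 2.2 kcal/mol, that span's farthest reach from its median; that margin is on the change of level alone. This step by the rule: -60.2 kcal/mol plus 4.8 kcal/mol comes to -55.4 kcal/mol; the value computed at B3LYP-D3(BJ)/def2-TZVP is -55.3 kcal/mol, 0.1 kcal/mol away, inside the margin. B3LYP-D3(BJ)/def2-TZVP puts this step's reaction energy too high: on the same geometries ωB97M-V/def2-TZVP gives -66.2 kcal/mol.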